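`c1cc([C:10]([CH:4]=[C:8]=[O:5])=[O:2])co1.[CH:3]#[CH:7]>>c1cc(-[c:10]2[cH:4][c:8](=[O:5])[cH:7][cH:3][o:2]2)co1`

`CC(=O)OC[C:10](=[O:2])[CH:4]=[C:8]=[O:5].[CH:3]#[CH:7]>>CC(=O)OC[c:10]1[o:2][cH:3][cH:7][c:8](=[O:5])[cH:4]1`

The two reactions drawn here belong to one class: read from left to right, each is a [4+2] cycloaddition of an alpha-oxoketene with an alkyne to a 4H-pyran-4-one.

The one change between the two drawings is the group on C10: the 3-furyl member carries a 3-furyl group there, the acetoxymethyl member an acetoxymethyl group. The rest of both drawings is identical. Each starting molecule is a ketene with a ketone beside it: C8 is double-bonded to O5 and to C4, C4 is bonded to C10, and C10 is double-bonded to O2. The partner in both reactions is acetylene, with its triple bond C3-C7. Two bonds form, O2-C3 and C8-C7, and nothing breaks. C10-C4 rises to a double bond, O2-C10 drops to a single bond, C4-C8 drops to a single bond, and C3-C7 becomes a double bond. The 3-furyl group is a furan ring, bonded to C10 through a ring carbon that is not next to the ring oxygen. The acetoxymethyl group is a methylene carbon that holds an acetate oxygen. C10 forms no new bond; it stands directly next to O2, which forms one. Each product has a six-membered ring with one oxygen in it. That ring runs through O2, C3, C7, C8, C4 and C10, with O5 as a carbonyl oxygen on C8.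

A barrier means, for both members, the height above the separated molecules; the kind of energy and the medium stay the same throughout: electronic energy, in the gas phase; two barriers that lie 1.0 kcal/mol or less apart count as too close to call; no structure is optimised anew for either level: the geometries are those of B3LYP-D3(BJ)/def2-SVP.

The 3-furyl member comes to a barrier of 19.0 kcal/mol at B3LYP/def2-SVP, the acetoxymethyl member to one of 20.0 kcal/mol; with 1.0 kcal/mol between the two, the barriers are too close to call.

At B3LYP-D3(BJ)/def2-SVP one finds a barrier of 14.4 kcal/mol for the 3-furyl member and of 15.9 kcal/mol for the acetoxymethyl member; between the two lies a gap of 1.5 kcal/mol, the 3-furyl member being the lower.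

The barriers move by -4.6 kcal/mol for the 3-furyl member and by -4.1 kcal/mol for the acetoxymethyl member between B3LYP/def2-SVP and B3LYP-D3(BJ)/def2-SVP; taken as the acetoxymethyl member's barrier less the 3-furyl member's, the gap is +1.0 kcal/mol at B3LYP/def2-SVP and +1.5 kcal/mol at B3LYP-D3(BJ)/def2-SVP, a move of 0.5 kcal/mol.

Taking the counted pairs of the class together, 299 pairs of 216 reactions, a barrier's move has a median size of 5.7 kcal/mol, a gap's move one of 0.3 kcal/mol, and eight of ten gaps move by no more than 0.6 kcal/mol; among the 177 pairs with a called gap at B3LYP/def2-SVP the order is the same at B3LYP-D3(BJ)/def2-SVP for 172, the other way round for none and too close to call for 5; this pair is among those counted.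

When a further pair of the class is taken up, the gap at B3LYP/def2-SVP carries over to B3LYP-D3(BJ)/def2-SVP as it is, within 0.6 kcal/mol in eight cases of ten; a barrier by itself moves by 5.7 kcal/mol in the median, at least twice as far as a gap (0.3 kcal/mol); none of these numbers says how accurate either level is.

With 0.5 kcal/mol, the move of this pair's gap lies within the allowance of 0.6 kcal/mol; too close to call at B3LYP/def2-SVP, the pair's order is called at B3LYP-D3(BJ)/def2-SVP: the 3-furyl member has the lower barrier.

How often such an estimate holds was counted on some computed cases of the class; for further cases it may hold less often.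

The barriers are better taken from ωB97M-V/def2-TZVP, which on the same geometries gives 22.6 kcal/mol for the 3-furyl member and 22.5 kcal/mol for the acetoxymethyl member. By those values the two barriers are too close to rank.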